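Take the drawing and look at which groups sit on the reacting atoms: `C=C[C:6]#[N+:5][O-:9].CC(C)N(C)[C:4]#[N:8]>>C=C[c:6]1[n:5][o:9][c:4](N(C)C(C)C)[n:8]1`. The step drawn here, read from left to right, is a 1,3-dipolar cycloaddition of a nitrile oxide to a cyano group. What do you have on the left? The nitrile oxide, `C=C[C:6]#[N+:5][O-:9]`, is a chain of three atoms, C6, N5 and O9, with a triple bond C6-N5, a formal plus charge on N5 and a formal minus charge on O9. A vinyl group sits on C6. And the partner, `CC(C)N(C)[C:4]#[N:8]`? It is a cyanamide: C4 is triply bonded to N8, and C4 carries an amino nitrogen bearing one methyl group and one isopropyl group. Which bonds form? Two: C6-N8 joins the end carbon of the chain to the cyano nitrogen, and O9-C4 joins the oxygen to the cyano carbon. What becomes of the triple bonds? In the product, `C=C[c:6]1[n:5][o:9][c:4](N(C)C(C)C)[n:8]1`, C6-N5 and N8-C4 are ring bonds, no longer triple, and the formal charges on N5 and O9 are gone. That ring has five members, running C6, N5, O9, C4, N8.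

Every barrier is taken from the separated molecules; one level serves throughout, B3LYP-D3(BJ)/def2-SVP, and the energies are electronic; the geometries are those optimised in the gas phase, and a solvent model enters by single-point energies on them. For this step a barrier of 6.8 kcal/mol in the gas phase stands beside one of 9.6 kcal/mol in a conductor-like polarizable continuum model of toluene; the shift with the change of medium is +2.8 kcal/mol. With 66 steps of this class counted, the shifts centre on a median of +2.0 kcal/mol, with eight of ten inside +1.4 kcal/mol to +2.7 kcal/mol; this step belongs to those counted and lies above that span. For a further step that belongs to this class, the estimate of the barrier in the conductor-like model of toluene is the value in the gas phase plus 2.0 kcal/mol; the margin that goes with the estimate is 0.7 kcal/mol, the farthest that the span runs from its median; no error of a continuum model is in that margin, only the spread of the shift. For the step at hand, 6.8 kcal/mol plus 2.0 kcal/mol gives 8.8 kcal/mol; computed in the conductor-like model of toluene, the barrier is 9.6 kcal/mol; the two lie 0.8 kcal/mol apart, outside the margin; with nothing added the gap would be 2.8 kcal/mol.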